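Student: Two calculations on one set of geometries give this ketene pairing two barriers; how far apart do they lie, and what do I allow for on the next step of its kind?

Tutor: Let us take it slowly, and begin by reading the groups on the reacting atoms off the reaction as drawn, `CO[CH:3]=[C:2]=O.CC(C)C=[C:7]=[O:5]>>CO[C@H:3]1[C:2](=O)[O:5]/[C:7]1=C\C(C)C`. The step drawn here, read from left to right, is a [2+2] cycloaddition of two ketenes to a 4-alkylidene beta-lactone (the diketene type). Each partner is a ketene, with a carbon-carbon double bond running straight on into a carbon-oxygen double bond. In `CO[CH:3]=[C:2]=O`, the outer ketene carbon C3 carries a methoxy group and one hydrogen, while the central carbon C2 carries its oxygen, which stays unlabelled. In `CC(C)C=[C:7]=[O:5]`, the central carbon is C7 and its oxygen is O5. The outer carbon of this ketene has no label; it carries one hydrogen and an isopropyl group. The methoxy ketene reacts through its C3-C2 double bond, and the isopropyl ketene reacts through its C7-O5 double bond. Its other double bond, from C7 to the unlabelled carbon, stands in both the reactant and the product. Two bonds form. C3-C7 forms between the outer carbon of one ketene and the central carbon of the other, and C2-O5 forms between the central carbon of the methoxy ketene and the oxygen of the isopropyl ketene. C3-C2 drops to a single bond, and C7-O5 drops to a single bond. The product, `CO[C@H:3]1[C:2](=O)[O:5]/[C:7]1=C\C(C)C`, has a new four-membered ring of C3, C2, O5 and C7. In that ring, C3 bears the methoxy group and its hydrogen and is drawn as a defined stereocentre, C2 bears the carbonyl oxygen, and C7 bears an exocyclic double bond to the carbon with the isopropyl group, drawn with a defined geometry.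

Counted from the separated molecules: electronic energies, gas phase, geometries from B3LYP-D3(BJ)/def2-SVP throughout. The barrier of this step: 17.5 kcal/mol at B3LYP/def2-SVP; 12.1 kcal/mol at B3LYP-D3(BJ)/def2-SVP; the move, -5.4 kcal/mol. Of its class 266 steps are computed alike: for them that move has a median of -6.1 kcal/mol, and eight of ten lie between -7.6 kcal/mol and -4.8 kcal/mol: this step lies inside that span. For a next step of this class computed alike: add the class's median to the barrier at B3LYP/def2-SVP and allow for 1.5 kcal/mol: so near the sum came to the barrier at B3LYP-D3(BJ)/def2-SVP in eight of ten or more of these steps. Held against this step: the sum, 11.4 kcal/mol, lies 0.7 kcal/mol from the barrier at B3LYP-D3(BJ)/def2-SVP, 12.1 kcal/mol: inside the allowance.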